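`F[C+]([CH:3]=[CH2:4])[C:7](F)=[CH2:1]`

The reactant is an open chain of five carbons with a positive charge drawn on the central one, and that central carbon carries a fluorine. On one side of it stands C3, which bears one hydrogen and is double-bonded to the methylene end C4. On the other side stands C7, which bears a second fluorine and is double-bonded to the methylene end C1. The atoms that must join, C1 and C4, are therefore both methylene ends, and each fluorine stands at least one atom away from them.

Drawn as a reaction, the step is `F[C+]([CH:3]=[CH2:4])[C:7](F)=[CH2:1]>>FC1=[C:7](F)[CH2:1][CH2:4][CH+:3]1`. The bond C4-C1 forms. C4-C3 drops to a single bond, C7-C1 drops to a single bond, and the bond between the central carbon and C7 rises to a double bond. The product is drawn as a five-membered ring with its positive charge on C3.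

The step drawn here, read from left to right, is a 4 pi electrocyclic ring closure of a pentadienyl cation.

How high is the saddle point between these two structures, and how much does that figure depend on the kind of energy quoted?

The level is ωB97M-V/def2-TZVP//B3LYP-D3(BJ)/def2-SVP in the gas phase and the energies are given in electronic energy, unless something else is named; a barrier is counted from the reactant at its lowest located minimum. The ring closure faces a 15.5 kcal/mol barrier in electronic energy above the reactant at its lowest located minimum at ωB97M-V/def2-TZVP//B3LYP-D3(BJ)/def2-SVP in the gas phase.

What happens once vibrations enter? Zero-point energy is the vibrational energy that a molecule keeps even in its lowest vibrational state. With this term counted, the ring closure has a 15.2 kcal/mol barrier in electronic energy with zero-point energy above the reactant at its lowest located minimum at ωB97M-V/def2-TZVP//B3LYP-D3(BJ)/def2-SVP in the gas phase.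

The next kind of energy is enthalpy. Here the ring closure has a 14.6 kcal/mol barrier in enthalpy above the reactant at its lowest located minimum at ωB97M-V/def2-TZVP//B3LYP-D3(BJ)/def2-SVP in the gas phase.

What about free energy? The ring closure now has a 16.0 kcal/mol barrier in free energy (harmonic, 1 atm) above the reactant at its lowest located minimum at ωB97M-V/def2-TZVP//B3LYP-D3(BJ)/def2-SVP in the gas phase. On the geometry level, going from electronic energy to free energy (harmonic, 1 atm) at B3LYP-D3(BJ)/def2-SVP in the gas phase moves the barrier, counted from the reactant at its lowest located minimum, by 0.5 kcal/mol, which counts as about the same.

Does the treatment of the low modes change the picture? The same saddle point now stands at a 15.9 kcal/mol barrier in free energy (low modes after Grimme, 1 atm) above the reactant at its lowest located minimum at ωB97M-V/def2-TZVP//B3LYP-D3(BJ)/def2-SVP in the gas phase.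

The standard state is the last choice to examine. With harmonic modes, the ring closure has a 16.0 kcal/mol barrier in free energy (harmonic, 1 M) above the reactant at its lowest located minimum at ωB97M-V/def2-TZVP//B3LYP-D3(BJ)/def2-SVP in the gas phase. With the low modes treated after Grimme, it has a 15.9 kcal/mol barrier in free energy (low modes after Grimme, 1 M) above the reactant at its lowest located minimum at ωB97M-V/def2-TZVP//B3LYP-D3(BJ)/def2-SVP in the gas phase.

Where does the step lead?

The ring closure has a reaction energy in electronic energy between the minima at the two ends of the path at B3LYP-D3(BJ)/def2-SVP in the gas phase that comes to -23.2 kcal/mol.

It also has a reaction energy in electronic energy between the minima at the two ends of the path at ωB97M-V/def2-TZVP//B3LYP-D3(BJ)/def2-SVP in the gas phase that comes to -26.2 kcal/mol.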